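`CC(C)(C1CCCC1)[S@@H+:6][SiH2-:5]>>CC(C)(C1CCCC1)[S:6][SiH3:5]`

`CC(C)(c1ccc(Br)cc1)[S@H+:6][SiH2-:5]>>CC(C)(c1ccc(Br)cc1)[S:6][SiH3:5]`

Taken from left to right as drawn, each of the two reactions is a shift of a hydrogen from sulfur to silicon in the Lewis adduct of a silylene with a single thiol molecule, the second half of the insertion into the S-H bond, computed in the gas phase.

Same core in the cyclopentyl member and the 4-bromophenyl member: sulfur S6 is bonded to silicon Si5 and to a carbon that carries two methyl groups and has no hydrogen of its own. Left-hand side of each reaction: S6 bears H6 and a formal positive charge, and Si5 bears two hydrogens and a formal negative charge. Right-hand side of each: both formal charges are gone, S6 has two bonds, one to that carbon and one to Si5, and Si5 has three hydrogens, the former H6 among them. Bond changes, identical in both members: Si5-H6 forms and S6-H6 breaks. The one group that differs is the third substituent on the carbon joined to S6. In the cyclopentyl member it is a saturated five-membered carbon ring; in the 4-bromophenyl member it is a benzene ring with bromine para to the point of attachment. Its position is the same on both sides of each reaction: one carbon away from S6, with the attached ring atom two bonds from S6. The bromine stands six bonds from S6.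

The structures of reactants and products were optimised once, at B3LYP-D3(BJ)/def2-SVP, and both levels use them; only the level changes; the reaction energies stay electronic and in the gas phase; lower means further towards the negative; at 1.0 kcal/mol or less apart, two reaction energies are too close to call; one definition serves both members: right-hand side less left-hand side, taken between the reactant and the product, each at its lowest located minimum.

For the reaction energy at B3LYP-D3(BJ)/def2-SVP the calculation returns -41.3 kcal/mol for the cyclopentyl member and -42.7 kcal/mol for the 4-bromophenyl member; the two differ by 1.4 kcal/mol, with the 4-bromophenyl member the lower.

At ωB97M-V/def2-TZVP the cyclopentyl member shows a reaction energy of -43.0 kcal/mol, the 4-bromophenyl member one of -45.1 kcal/mol: the 4-bromophenyl member is lower in reaction energy by 2.1 kcal/mol.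

Run the 4-bromophenyl member's reaction forwards and the cyclopentyl member's backwards, on paper: the energy of that exchange is the 4-bromophenyl member's reaction energy less the cyclopentyl member's.

The step from B3LYP-D3(BJ)/def2-SVP to ωB97M-V/def2-TZVP changes the reaction energy of the cyclopentyl member by -1.7 kcal/mol and that of the 4-bromophenyl member by -2.4 kcal/mol: the difference goes from -1.4 kcal/mol to -2.1 kcal/mol, a change of 0.7 kcal/mol.

For this class the count runs over 123 pairs, which draw on 117 reactions: 0.4 kcal/mol is the median size of a difference's change, 1.4 kcal/mol that of a reaction energy's shift; in eight pairs out of ten the change is 0.7 kcal/mol or less; a lower member is named at B3LYP-D3(BJ)/def2-SVP in 60 pairs; at ωB97M-V/def2-TZVP that member stays lower in 49, gives way in none, and the call is too close in 11; this pair is one of the pairs counted for the class.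

For a pair of the class that was not counted, carry the difference at B3LYP-D3(BJ)/def2-SVP over unchanged; eight times out of ten the difference at ωB97M-V/def2-TZVP lies within 0.7 kcal/mol of that; of the 60 ranked pairs the ranking survives in 49; for a single reaction energy the median shift is 1.4 kcal/mol: at least twice a difference's 0.4 kcal/mol; the 0.7 kcal/mol reflects how the differences scatter, not how accurate either level is.

This pair: a change of 0.7 kcal/mol in the difference, within the 0.7 kcal/mol that covers eight pairs in ten; and the 4-bromophenyl member keeps the lower reaction energy from B3LYP-D3(BJ)/def2-SVP to ωB97M-V/def2-TZVP.

How often such an estimate holds was counted on some computed cases of the class; for further cases it may hold less often.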